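The groups on and next to the reacting atoms can be read straight from `O=c1o[cH:8][cH:6][cH:2][c:1]1F.C[Si](C)(C)[C:4]#[CH:9]>>C[Si](C)(C)[C:4]1=[CH:9][C@:1]2(F)C(=O)O[C@H:8]1[CH:6]=[CH:2]2`. The step drawn here, read from left to right, is a Diels-Alder reaction of a 2-pyrone with an alkyne.

What does the pyrone carry at its two reacting ends? Its ring runs from the carbonyl carbon through C1, C2, C6 and C8 to the ring oxygen, which closes back on the carbonyl carbon. C1 bears the fluorine and stands next to the carbonyl carbon. C8 bears a hydrogen and stands next to the ring oxygen. C2 and C6, between these two ends, each bear a hydrogen.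

What does the alkyne carry? C9-C4 is its triple bond. C4 bears the trimethylsilyl group, and C9 bears a hydrogen.

Which end meets which? C1-C9 forms, joining the fluorine-bearing carbon to the hydrogen-bearing end of the alkyne. C8-C4 forms, joining the carbon next to the ring oxygen to the silicon-bearing carbon. Two bonds form, and none breaks.

What happens to the bonds already there? Written with alternating double bonds, the pyrone has C1-C2 and C6-C8 as double bonds, with C2-C6 single between them. C1-C2 drops to a single bond. C6-C8 drops to a single bond. C2-C6 rises to a double bond. C9-C4 drops to a double bond.

What is new in the product? A six-membered carbon ring closes through C1, C9, C4, C8, C6 and C2, and the carbonyl carbon and ring oxygen now span C1 and C8 as a bridge. C1 keeps its fluorine and C8 its hydrogen, each now on a saturated carbon.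

On geometries from B3LYP-D3(BJ)/def2-SVP throughout: electronic energies in the gas phase, with barriers from the separated molecules. This step's barrier is 14.9 kcal/mol at B3LYP-D3(BJ)/def2-SVP and 18.6 kcal/mol at B3LYP-D3(BJ)/def2-TZVP: it moves by +3.7 kcal/mol. Among the 77 steps of its class computed alike the median move is +3.7 kcal/mol; between +3.1 kcal/mol and +4.6 kcal/mol lie eight of ten: this step lies inside that span. The barrier at B3LYP-D3(BJ)/def2-SVP with the class's median added came within 0.9 kcal/mol of the barrier at B3LYP-D3(BJ)/def2-TZVP in eight of ten or more of these steps: allow for as much on a next step of the class. For this step the sum is 18.6 kcal/mol and the barrier at B3LYP-D3(BJ)/def2-TZVP 18.6 kcal/mol: 0.0 kcal/mol apart, within the allowance; with nothing added the two barriers lie 3.7 kcal/mol apart; this step is itself among the 77 steps counted.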